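Look first at what sits on the reacting atoms. In `CC[C:3]#[N+:5][O-:4]` the carbon C3 carries an ethyl group and is tied through N5 to the oxygen O4, which bears the formal negative charge. In `COC(=O)[C:2](SC)=[CH2:1]` the carbon C1 is a plain methylene end. Its neighbour C2 carries both a methylthio group and a methyl ester group. What must happen to reach `CC[C:3]1=[N:5][O:4][C@@:2](SC)(C(=O)OC)[CH2:1]1`? C3-C1 forms and O4-C2 forms, and the reacting atoms make a ring of five atoms at the transition state, where the ester carbonyl group is s-trans to the reacting C1-C2 double bond.

How high should the climb be? The forecaster reasoned that two groups on the same carbon would leave little room around C2. It thought that a sulfur-bearing carbon would be a poor polar partner for the oxygen. The barrier was therefore expected to lie toward the top of the range it assumed for additions of this kind. For the reaction energy, the forecaster argued that two new sigma bonds replacing two pi bonds should release much energy. It expected the quaternary centre and the ester's lost conjugation with the alkene to take something back.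

Now you need a convention before any energy is quoted: unless something else is named, an energy here is an electronic energy at ωB97M-V/def2-TZVP on geometries from B3LYP-D3(BJ)/def2-SVP in the gas phase, and a barrier is counted from the separated molecules. For this saddle point the calculation gives an 8.4 kcal/mol barrier in electronic energy above the separated molecules at ωB97M-V/def2-TZVP//B3LYP-D3(BJ)/def2-SVP in the gas phase. On the height of the climb, the blind forecast of 15.0 kcal/mol for the barrier in electronic energy above the separated molecules at ωB97M-V/def2-TZVP//B3LYP-D3(BJ)/def2-SVP in the gas phase was 6.6 kcal/mol too high. The product side comes with a reaction energy in electronic energy between the separate, relaxed molecules of the two sides at ωB97M-V/def2-TZVP//B3LYP-D3(BJ)/def2-SVP in the gas phase that comes to -49.4 kcal/mol. The blind forecast of -38.0 kcal/mol for the reaction energy in electronic energy between the separate, relaxed molecules of the two sides at ωB97M-V/def2-TZVP//B3LYP-D3(BJ)/def2-SVP in the gas phase was 11.4 kcal/mol too high.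

Is that one barrier the only number you can quote for this saddle point? Change the level and see: keeping the structures of the saddle point and of the minima on both sides as B3LYP-D3(BJ)/def2-SVP gave them, the barrier in electronic energy above the separated molecules in the gas phase is 1.9 kcal/mol at B3LYP-D3(BJ)/def2-SVP, 5.5 kcal/mol at B3LYP-D3(BJ)/def2-TZVP, 2.3 kcal/mol at PBE0-D3(BJ)/def2-SVP and 8.4 kcal/mol at ωB97M-V/def2-TZVP. Going to the other basis set, in electronic energy in the gas phase, the change from B3LYP-D3(BJ)/def2-SVP to B3LYP-D3(BJ)/def2-TZVP//B3LYP-D3(BJ)/def2-SVP raises the barrier, counted from the separated molecules, by 3.6 kcal/mol. Swapping the functional, in electronic energy in the gas phase, the change from B3LYP-D3(BJ)/def2-SVP to PBE0-D3(BJ)/def2-SVP//B3LYP-D3(BJ)/def2-SVP moves the barrier, counted from the separated molecules, by 0.5 kcal/mol, which counts as about the same.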